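In `CC(C)C/[N:2]=[CH:8]/[CH:6]=[N+:4]=[N-:3]>>CC(C)C[n:2]1[cH:8][cH:6][n:4][n:3]1` one bond has to be made, N2-N3, and none has to be broken. The step drawn here, read from left to right, is a ring closure of an alpha-diazoimine to a 1,2,3-triazole.

The left-hand structure is an open chain. N2 carries the isobutyl group and is doubly bonded to C8. C8 is joined by a single bond to C6, and C6 is doubly bonded to N4. N4 bears a formal positive charge and N3, at the end of the chain, a formal negative charge. C8 and C6 each carry one hydrogen, on both sides of the arrow.

The right-hand structure holds a five-membered ring of three nitrogens and two carbons. Its atoms are those of the chain N2, C8, C6, N4, N3, and the new bond joins the two ends of that chain. The isobutyl group stays on N2, outside the ring.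

The chain between the two nitrogens changes as well. N2-C8 and C6-N4 each drop to a single bond, and C8-C6 gains double-bond character.

Heights and positions along the path are for the calculation to give. For what comes next, the charges are IAO charges and the bond orders are of Wiberg's kind, in the IAO basis. As a convention, unless something else is named, an energy here is an electronic energy at B3LYP-D3(BJ)/def2-SVP in the gas phase, and a barrier is counted from the minimum at the reactant end of the path. Start with the pair N2 and N3. 2% into the stretch of the path in which the bonds change, the electronic energy at B3LYP-D3(BJ)/def2-SVP in the gas phase stands at 5.9 kcal/mol above the minimum at the reactant end of the path; N2-N3 is 2.63 Å long (bond order 0.14).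

Where does the transition state lie? The transition state comes at 31% of the stretch of the path in which the bonds change.

How high is the climb to it? For that climb the calculation gives a barrier in electronic energy above the minimum at the reactant end of the path at B3LYP-D3(BJ)/def2-SVP in the gas phase that comes to 7.5 kcal/mol, and beside it stands a barrier in electronic energy above the minimum at the reactant end of the path at ωB97M-V/def2-TZVP//B3LYP-D3(BJ)/def2-SVP in the gas phase that comes to 9.3 kcal/mol.

Is this transition state early or late? Judged by how far the bond change has come at the transition state, 21% (under 40% early, over 60% late), the transition state is early; the per cent of the stretch says where it lies on the way, which is another measure. The path has a single stage.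

Attention goes back to N2-N3, the one bond that the drawing counts as new. Where along the stretch does N2-N3 stand midway in its change? N2-N3 is half changed at 62% of the stretch of the path in which the bonds change.

N2 and N3 are again the atoms to watch. 74% into the stretch of the path in which the bonds change, the electronic energy at B3LYP-D3(BJ)/def2-SVP in the gas phase stands at 0.0 kcal/mol above the minimum at the reactant end of the path; N2-N3 is 1.75 Å long (bond order 0.82). At 74% of that stretch the path is not yet at its end: the energy there lies 22.9 kcal/mol above the minimum at the product end of the path. Over the whole path the calculation finds a reaction energy in electronic energy between the minima at the two ends of the path at B3LYP-D3(BJ)/def2-SVP in the gas phase that comes to -22.9 kcal/mol.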